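Notes to self on this step: `c1(ccc2c(ccc(c2)Br)c1)OC(=O)N(C[CH:5]=[CH2:1])c1c([N+](=O)[O-])cc(c[c:9]1)F>>c1c2c(ccc1Br)cc(OC(N1C[CH:5][CH2:1][c:9]3cc(cc(c31)[N+]([O-])=O)F)=O)cc2`. Reacting atoms: C9 is the radical carbon of the aryl ring, right next to the ring carbon that carries the nitrogen. The nitro group sits on the other neighbour of that ring carbon, and the fluorine sits para to the nitrogen. C1 is the terminal methylene of the allyl group on that nitrogen, and C5 is the internal alkene carbon. The nitrogen also carries the carbamate group, whose oxygen bears a bromonaphthyl ring. The new bond is C1-C9; C1-C5 becomes single, and the drawn product carries its radical on C5. What happens here is an attack of an aryl radical on an allyl group that closes a six-membered ring.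

What would one expect from the structures? The forecaster reasoned that an aryl radical is very reactive, with its unpaired electron in a high-energy sigma orbital. It reasoned that swapping the alkene pi bond for a carbon-carbon sigma bond should release much energy. That should keep the intrinsic barrier small and the forming bond long at the transition state. The forecaster argued that the tether would work against the closure, since the allyl chain would have to curl back toward C9. The forecaster thought the nitro and fluoro groups would help slightly by making the radical more electrophilic. Overall it guessed a barrier somewhat above that of an unconstrained aryl addition to a terminal alkene.

Now the saddle point. The computation returns C1-C9 at 2.35 Å in the transition structure and a C1-C5 distance of 1.34 Å at the saddle point. Beside these stand a C1-C5 distance of 1.32 Å at the path's start and a C1-C5 distance of 1.49 Å at the path's product end. The new bond shows C1-C9 of length 1.51 Å at the path's end. On the forming bond, the blind forecast of 2.35 Å for C1-C9 at the transition state was right to the printed digit.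

Next, the energies. The energies and structures stem from OrbMol v2, which is a neural network potential. Barriers count from the starting minimum, as gas-phase electronic energy. How high is the climb? The computed step has a barrier of 3.2 kcal/mol. The blind forecast of 6.5 kcal/mol for the barrier turned out 3.3 kcal/mol too high. Last question: where does the step finish? The two minima are separated by a -40.7 kcal/mol reaction energy between the minima at either end. The path was traced from one initial conformer. The potential stands in for ωB97M-V/def2-TZVPD.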